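`COC(OC)/C(C)=[C:7]1/[CH2:9][C:8](=O)[O:2]1>>COC(OC)C(C)=[C:7]=[CH2:9].O=[C:8]=[O:2]`

`C/C(OC(C)C)=[C:7]1\[CH2:9][C:8](=O)[O:2]1>>CC(OC(C)C)=[C:7]=[CH2:9].O=[C:8]=[O:2]`

The pair shown is made of two reactions of a single class: each time, from left to right as drawn, a loss of carbon dioxide from a 4-alkylidene beta-lactone to an allene.

One swap separates the two structures: the dimethoxymethyl member has a dimethoxymethyl group where the isopropoxy member has an isopropoxy group. The rest of these notes goes for both members unless a name says otherwise. Left-hand side: one molecule, a four-membered lactone ring carrying an exocyclic carbon-carbon double bond. Its ring runs C7, C9, C8, O2 and back to C7; C8 is the carbonyl carbon, and C7 is the ring end of the double bond. Right-hand side: two molecules, an allene that holds C7 and C9, and carbon dioxide that holds C8 and O2. Two ring bonds are gone: C9-C8 breaks and O2-C7 breaks. C9-C7 rises to a double bond, which gives the allene its second double bond at C7. C8-O2 rises to a double bond, the partner of the carbonyl already on C8. Now the swapped group. It sits on the exocyclic alkene carbon, the one double-bonded to C7, on the left-hand side and in the allene alike: next to an atom whose bonds change. In the dimethoxymethyl member it is attached through its own carbon, which bears the two methoxy groups; in the isopropoxy member it is attached through its oxygen.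

In the solvent model no structure is relaxed again: reactants and products stand as optimised in the gas phase; either member's reaction energy is a difference between the separate, relaxed molecules of the two sides: right-hand side less left-hand side; lower means further towards the negative; at 1.0 kcal/mol or less apart, two reaction energies are too close to call; the reaction energies compared are electronic ones, from the single level B3LYP-D3(BJ)/def2-SVP.

Taken in the gas phase, the reaction energy is 1.4 kcal/mol in the dimethoxymethyl member's case and -0.1 kcal/mol in the isopropoxy member's: the isopropoxy member is lower in reaction energy by 1.5 kcal/mol.

The reaction energies in a conductor-like polarizable continuum model of acetonitrile are 3.1 kcal/mol (the dimethoxymethyl member) and 1.6 kcal/mol (the isopropoxy member): a difference of 1.5 kcal/mol, and the isopropoxy member lies lower.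

The difference, the isopropoxy member's reaction energy less the dimethoxymethyl member's, is what a formal exchange would cost or give: the isopropoxy member's reaction forwards together with the dimethoxymethyl member's backwards.

From the gas phase to the conductor-like model of acetonitrile, +1.7 kcal/mol is the shift of the dimethoxymethyl member's reaction energy and +1.7 kcal/mol that of the isopropoxy member's: the difference stays at -1.5 kcal/mol, the same to the tenth.

In this class, where 51 pairs of 44 reactions are counted, one reaction energy shifts by 1.4 kcal/mol and a pair's difference by 0.6 kcal/mol (median sizes); in eight pairs out of ten the difference changes by 1.2 kcal/mol at most; a lower member is named in the gas phase in 29 pairs; in the conductor-like model of acetonitrile that member stays lower in 22, gives way in none, and the call is too close in 7; the pairs counted for the class include this pair.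

Looking ahead to the next pair of this class, the difference in the gas phase serves as the estimate in the conductor-like model of acetonitrile, to within 1.2 kcal/mol eight times out of ten; the lower member stays the lower in 22 of 29 pairs that can be ranked; for a single reaction energy the median shift is 1.4 kcal/mol: at least twice a difference's 0.6 kcal/mol; agreement between the two settings is counted; the accuracy of the continuum model is a separate matter.

The rule holds exactly here: the difference is the same to the tenth at both settings; and the isopropoxy member keeps the lower reaction energy from the gas phase to the conductor-like model of acetonitrile.

How often such an estimate holds was counted on some computed cases of the class; for further cases it may hold less often.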